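`C[C:9]1(C)[S:1][CH:2]=[CH:8][CH:5]=[C:7]1C#N`

Start with the atoms of the bond that breaks, and tell me what you see on them. C9 carries two methyl groups and no hydrogen, and S1 carries no substituent at all. What sits next door? C7, bonded to C9, carries the cyano group, and C2, bonded to S1, carries one hydrogen. Keep those groups in view as you read the reaction as drawn: `C[C:9]1(C)[S:1][CH:2]=[CH:8][CH:5]=[C:7]1C#N>>C[C:9](C)=[C:7](C#N)/[CH:5]=[CH:8]\[CH:2]=[S:1]`.

As drawn, from left to right, this step is a six-electron ring opening of a 2H-thiopyran, in which the bond from sulfur to the saturated ring carbon breaks, to an open-chain thiocarbonyl compound with a cis middle double bond.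

What do you have on the left? A six-membered ring of S1, C2, C8, C5, C7 and C9, with double bonds at C2-C8 and C5-C7. Which bonds change? S1-C9 breaks. S1-C2 rises to a double bond, C9-C7 rises to a double bond, and C5-C8 rises to a double bond. C7-C5 drops to a single bond, and C8-C2 drops to a single bond. What is new on the right? An open chain with two ends: S1 is now a terminal thiocarbonyl sulfur on C2, and C9 is now an alkene carbon bearing its two methyl groups.

Counted from the reactant at its lowest located minimum: electronic energies, gas phase, geometries from B3LYP-D3(BJ)/def2-SVP throughout. This step's barrier is 24.0 kcal/mol at B3LYP-D3(BJ)/def2-SVP and 24.2 kcal/mol at B3LYP-D3(BJ)/def2-TZVP: it moves by +0.2 kcal/mol. The class's own record, 290 steps computed alike: a median move of +0.3 kcal/mol, eight of ten from +0.1 kcal/mol to +0.7 kcal/mol: this step lies inside that span. At +0.3 kcal/mol the class's median move adds little, so the allowance matters most; the B3LYP-D3(BJ)/def2-TZVP barrier of a next step computed alike is estimated from its B3LYP-D3(BJ)/def2-SVP barrier by adding the class's median, and 0.4 kcal/mol is the allowance: among the steps counted the allowance covered eight of ten or more. Taken as it is, this step's barrier at B3LYP-D3(BJ)/def2-SVP misses the one at B3LYP-D3(BJ)/def2-TZVP by 0.2 kcal/mol; the sum comes to 24.3 kcal/mol with the median, 0.1 kcal/mol away: within the allowance. This step is itself among the 290 steps counted.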